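Here is the step on the board, and we take it slowly: `CC(=O)[N-:1]/[N+:6](C)=[N:9]/C.C[C:8]([N+](=O)[O-])=[CH2:3]>>CC(=O)[N:1]1[N:6](C)[N:9](C)[C@:8](C)([N+](=O)[O-])[CH2:3]1`. The forecaster thought at once of N1 as the nucleophilic end of the chain of three nitrogens. As drawn, from left to right, this step is a 1,3-dipolar cycloaddition of an azimine to an alkene. Partner A is `C/[N:9]=[N+:6](\C)[N-:1]C(C)=O`, which bears N1, N6 and N9, and partner B is `[CH2:3]=[C:8](C)[N+](=O)[O-]`, which bears C3 and C8.

Let us read the drawing. N1 carries the acetyl group and the formal negative charge, N6 carries a methyl group and the formal positive charge, and N9 carries a methyl group. On the other molecule, C8 carries the nitro group and a methyl group, and C3 is a methylene end. Two bonds form, N9-C8 and N1-C3, and a ring closes through N1, N6, N9, C8 and C3.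

The forecaster reasoned that the nitro group should pull electron density out of the double bond and leave C3 as the exposed electrophilic carbon. The forecaster concluded that N1-C3 would run ahead and be short at the transition state. N9-C8 was expected to trail and stay long, with a less nucleophilic imine nitrogen reaching for the carbon that bears the nitro group. The forecaster reasoned that the acyl group on N1 would spread the negative charge and raise the barrier, and that the nitro-bearing alkene would lower it as a very good acceptor. The forecaster concluded that these two effects would set the figure for the barrier. The forecaster judged that the transition state would be early.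

Now we turn to the calculation. The saddle point has a single imaginary frequency of 347i cm-1. Take the bond to the nitro-bearing carbon: the optimised structure has N9-C8 at 2.54 Å at the transition state. The forecast of 2.75 Å for N9-C8 was 0.21 Å too long. At the methylene end we find N1-C3 at 1.92 Å, and the forecast of 2.05 Å for N1-C3 was 0.13 Å too long, which counts as a hit. For scale, we set beside these N9-C8 at 1.41 Å at the product end of the path and N1-C3 at 1.46 Å.

How far have the bonds come at the saddle point? By bond order is meant the Wiberg bond order in the IAO basis, by charge the IAO charge, at B3LYP-D3(BJ)/def2-SVP. The two forming bonds stand at an N9-C8 bond order of 0.14 at the transition state and an N1-C3 bond order of 0.48. Two further bonds belong on the board, with an N9-N6 bond order of 1.51 and a C8-C3 bond order of 1.38. On the way to the ring, N9-C8 has covered 12% of the way to its product bond order, and N1-C3 has covered 46% of the way to its product bond order. The two forming bonds have made 29% of their change in bond order on average, with a synchronicity of 0.41 at the transition state. The blind forecast that the transition state would be early holds: the saddle point is early.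

For the sequence, along the path N1-C3 changes before N9-C8. The path runs in two stages through a single transition state, with no minimum between them. Looking at the motion itself, of the stretching of the two forming bonds in the imaginary mode, N1-C3 makes up 91%.

Next we look at the frontier orbitals. The gap from the HOMO of partner B to the LUMO of partner A at B3LYP-D3(BJ)/def2-SVP, 6.0 eV, is larger than the gap from the HOMO of partner A to the LUMO of partner B at B3LYP-D3(BJ)/def2-SVP, 3.9 eV. As for charge, partner A has given up 0.22 e of charge at the transition state, and partner B has taken up 0.22 e of charge at the transition state.

That leaves the energy. What follows is free energy (harmonic, 1 atm) at ωB97M-V/def2-TZVP on geometries from B3LYP-D3(BJ)/def2-SVP in the gas phase wherever nothing else is named, with each barrier counted from the complex of the two partners. The overall step comes to a reaction energy of -28.2 kcal/mol in free energy (harmonic, 1 atm) between the minima at the two ends of the path at ωB97M-V/def2-TZVP//B3LYP-D3(BJ)/def2-SVP in the gas phase. For the climb itself, keeping the structures of the saddle point and of the minima on both sides as B3LYP-D3(BJ)/def2-SVP gave them, the barrier in free energy (harmonic, 1 atm) above the complex of the two partners in the gas phase is 8.9 kcal/mol at B3LYP-D3(BJ)/def2-SVP, 10.4 kcal/mol at M06-2X/6-31G(d), 6.9 kcal/mol at PBE0-D3(BJ)/def2-SVP, 13.1 kcal/mol at ωB97X-D/def2-TZVP and 12.8 kcal/mol at ωB97M-V/def2-TZVP. The blind forecast of 22.0 kcal/mol for the barrier in free energy (harmonic, 1 atm) above the complex of the two partners at ωB97M-V/def2-TZVP//B3LYP-D3(BJ)/def2-SVP in the gas phase was 9.2 kcal/mol too high.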